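`COC(=O)[C:2](C)=[N+:4]=[N-:8].FC(F)(F)[C:3]#[CH:9]`

Which bonds change when this diazo compound meets this alkyne, how high is the barrier of the step, and what can be carried over to a next step of its class? C2, the diazo carbon of `COC(=O)[C:2](C)=[N+:4]=[N-:8]`, carries a methyl group and a methyl ester group, and it is double-bonded to N4, which is double-bonded in turn to the end atom N8. As drawn, N4 has a formal positive charge and N8 a formal negative charge. In `FC(F)(F)[C:3]#[CH:9]`, C3 carries a trifluoromethyl group, C9 carries one hydrogen, and a triple bond joins C3 to C9. The reaction as drawn is `COC(=O)[C:2](C)=[N+:4]=[N-:8].FC(F)(F)[C:3]#[CH:9]>>COC(=O)[C@:2]1(C)[N:4]=[N:8][C:3](C(F)(F)F)=[CH:9]1`. As drawn, from left to right, this step is a 1,3-dipolar cycloaddition of a diazo compound to an alkyne. Two bonds form: C2-C9 joins the diazo carbon to the alkyne carbon that carries the hydrogen, and N8-C3 joins the end nitrogen to the alkyne carbon that carries the trifluoromethyl group. C2-N4 drops to a single bond, and C9-C3 drops to a double bond. N4-N8 is drawn as a double bond on both sides of the arrow. At the saddle point the reacting atoms C2, N4, N8, C3 and C9 form a ring of five atoms, and the ester carbonyl group there is s-trans to the C2-N4 bond. The product `COC(=O)[C@@:2]1(C)[CH:9]=[C:3](C(F)(F)F)[N:8]=[N:4]1` holds a new five-membered ring. In it, C2 bears the methyl group, the methyl ester group, N4 and C9, four different neighbours, and it is a stereocentre as drawn; C3 keeps its trifluoromethyl group, C9 keeps its hydrogen, and the formal charges are absent. Barriers from the separated molecules, in electronic energy, in the gas phase, on geometries optimised at B3LYP-D3(BJ)/def2-SVP. +3.0 kcal/mol: by so much this step's barrier moves from B3LYP-D3(BJ)/def2-SVP, 9.6 kcal/mol, to ωB97M-V/def2-TZVP, 12.6 kcal/mol. Eight of ten of the 226 steps of its class computed alike show a move between +2.8 kcal/mol and +6.4 kcal/mol, with a median of +3.7 kcal/mol: this step lies inside that span. A next step of this class computed alike: its barrier at B3LYP-D3(BJ)/def2-SVP plus the class's median, give or take 2.7 kcal/mol, is what to expect at ωB97M-V/def2-TZVP: it held in eight of ten or more of these steps. For this step too the sum came within the allowance: 13.3 kcal/mol, 0.7 kcal/mol from its barrier at ωB97M-V/def2-TZVP.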